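For the step `CO[C:4]1=[C:3](COC(C)=O)[CH2:9][N:2]=[N:8][CH2:5]1>>CO[C:4]([C:3](COC(C)=O)=[CH2:9])=[CH2:5].[N:2]#[N:8]`, how high is the barrier and what does the transition state look like?

The forecaster saw the structures, the bonds that change, the level and the medium; it saw no number of the calculation. The reactant is a six-membered ring. Going round it, C4 carries the methoxy group and is double-bonded to C3, C3 carries the acetoxymethyl group and is joined to C9, C9 is joined to N2, N2 is double-bonded to N8, N8 is joined to C5, and C5 closes the ring at C4. C9-N2 and C5-N8 break. C9-C3 and C4-C5 rise to double bonds, C3-C4 drops to a single bond, and N8-N2 becomes the triple bond of dinitrogen. The step drawn here, read from left to right, is a retro-Diels-Alder loss of dinitrogen from a 3,6-dihydropyridazine to a diene.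

The forecaster reasoned that the triple bond of dinitrogen would make the process strongly downhill. It concluded that such a cleavage would have an early transition state. The ring should have begun to open at that point, with the two carbon-nitrogen bonds stretched well beyond a normal single bond and not yet separated. The forecaster thought that the methoxy group on C4 would support the unsaturation growing at C5. It expected C5-N8 to be a little longer than C9-N2 at the transition state. The forecaster judged the acetoxymethyl group on C3 to be a spectator. The forecaster reasoned that the ring would have to pass through a distorted arrangement before the strong triple bond paid back the cost, and it expected a barrier set by that arrangement.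

Now the calculation, beginning with the two breaking bonds. The path starts with C9-N2 measuring 1.50 Å at the reactant end of the path and C5-N8 measuring 1.50 Å. The optimised transition state has C9-N2 measuring 1.78 Å at the transition state. The forecast of 2.15 Å for C9-N2 was 0.37 Å too long. The same structure has C5-N8 measuring 1.88 Å. The forecast of 2.22 Å for C5-N8 was 0.34 Å too long. Side by side, C5-N8 at the transition state, 1.88 Å, is longer than C9-N2, 1.78 Å.

For the energies, barriers are counted from the reactant at its lowest located minimum; unless something else is named they are given in electronic energy, in the gas phase, at B3LYP-D3(BJ)/def2-TZVP//B3LYP-D3(BJ)/def2-SVP. The balance of the step is a reaction energy of -38.8 kcal/mol in electronic energy between the separate, relaxed molecules of the two sides at B3LYP-D3(BJ)/def2-TZVP//B3LYP-D3(BJ)/def2-SVP in the gas phase. The climb to the saddle point comes out as a barrier of 10.2 kcal/mol in electronic energy above the reactant at its lowest located minimum at B3LYP-D3(BJ)/def2-TZVP//B3LYP-D3(BJ)/def2-SVP in the gas phase. The blind forecast of 31.0 kcal/mol for the barrier in electronic energy above the reactant at its lowest located minimum at B3LYP-D3(BJ)/def2-TZVP//B3LYP-D3(BJ)/def2-SVP in the gas phase was 20.8 kcal/mol too high.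

For the course of the step, the path runs in one stage. Turning to the bonds themselves, by bond order is meant the Wiberg bond order in the IAO basis, by charge the IAO charge, at B3LYP-D3(BJ)/def2-SVP. The two bonds to nitrogen appear as C9-N2 with a bond order of 0.62 at the transition state and C5-N8 with a bond order of 0.57. In the carbon frame the calculation has C9-C3 with a bond order of 1.25 and C4-C5 with a bond order of 1.25, beside C3-C4 with a bond order of 1.45. The departing nitrogen pair has N8-N2 with a bond order of 2.34. The methylene end at C5 has a charge of -0.21 e on C5 at the reactant end of the path and a charge of -0.27 e on C5 at the transition state. The methylene end at C9 has a charge of -0.19 e on C9 at the reactant end of the path and a charge of -0.20 e on C9 at the transition state.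

How far has each breaking bond come? C9-N2 stands at 35% of its change in bond order, and C5-N8 stands at 40% of its change in bond order. The two breaking bonds have made 38% of their change in bond order on average, with a synchronicity of 0.93 at the transition state. On the position of the saddle point along the path, the blind forecast that the transition state would be early holds: the saddle point is early.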